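I start where the forecaster started. The forecaster thought that this step would do three things at once. Let me check that against the drawing before I go on. The reactant is `C=[C:4](N[C:9](C)=[CH2:3])[C:5](=O)O`. The product is `C=[C:4]1N[C@@:9]1(C)[CH2:3][C:5](=O)O`. C4 carries the carboxyl carbon C5 and is joined to the nitrogen. C9 carries a methyl group, is joined to the same nitrogen, and has a double bond to the methylene carbon C3. In the product a ring of three atoms stands there: C4, the nitrogen and C9. So C4-C9 forms. C5-C4 breaks. C5-C3 forms. C9-C3 drops to a single bond. The carboxyl group moves from one carbon to another while the small ring closes. Good, that is settled.

Now the forecaster's reasoning on the barrier. The forecaster argued that the step would lack a comfortable cyclic array of electrons. It reasoned that the carboxyl carbon would have to bridge its old and its new partner while the ring bond was already forming. It expected the product to be the high-energy side, and it expected the step to cost energy. The forecaster concluded that the barrier should lie above that of typical sigmatropic shifts. It thought that the two oxygens of the acid group could spread some charge for the migrating carbon, and it expected little help from the methyl group and the nitrogen.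

Then the geometry. The forecaster reasoned that a high-energy product should pull the transition state toward itself, so it expected a late one. It pictured the breaking bond to the carboxyl carbon as stretched, and it guessed that the forming one would be of like or slightly greater length.

On to the computed saddle point. The reacting atoms form a ring of four atoms there. I take the migrating carbon's new bond: the optimised structure has a C5-C3 distance of 1.62 Å at the transition state, against a C5-C3 distance of 1.51 Å at the product end of the path. On this length, the blind forecast of 2.15 Å for C5-C3 at the transition state came out 0.53 Å too long. Next the old bond of the same carbon. Its starting value is a C5-C4 distance of 1.50 Å at the reactant end of the path, and at the saddle point I find a C5-C4 distance of 1.64 Å at the transition state. The forecast of 2.10 Å for C5-C4 came out 0.46 Å too long. The ring bond remains, and C4-C9 at the transition state, 1.75 Å, is longer than C5-C4, 1.64 Å.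

How far has each bond come? A convention is needed here: charges are IAO charges and bond orders are Wiberg bond orders in the IAO basis, at B3LYP-D3(BJ)/def2-SVP. With that fixed, C5-C3 has made 84% of its change in bond order at the transition state, and C4-C9 has made 42% of its change in bond order. For the breaking bond, C5-C4 has made 24% of its change in bond order. Over all of them, the three forming and breaking bonds have made 50% of their change in bond order on average. As to where the saddle point lies on the path, the blind forecast that the transition state would be late does not hold: the transition state is central.

The vibration at that point is a single imaginary frequency of 918i cm-1. Also, the path runs in one stage.

Now the energies, and again a convention comes in: what follows is electronic energy at M06-2X/def2-TZVP on geometries from B3LYP-D3(BJ)/def2-SVP in the gas phase wherever nothing else is named, with each barrier counted from the minimum at the reactant end of the path. The two ends of the path are separated by a reaction energy in electronic energy between the minima at the two ends of the path at M06-2X/def2-TZVP//B3LYP-D3(BJ)/def2-SVP in the gas phase that comes to 16.1 kcal/mol. How high is the climb? The geometry level itself yields a barrier of 99.0 kcal/mol in electronic energy above the minimum at the reactant end of the path at B3LYP-D3(BJ)/def2-SVP in the gas phase. A second functional yields a barrier of 91.4 kcal/mol in electronic energy above the minimum at the reactant end of the path at ωB97M-V/def2-TZVP//B3LYP-D3(BJ)/def2-SVP in the gas phase. The value I commit to is a barrier of 93.2 kcal/mol in electronic energy above the minimum at the reactant end of the path at M06-2X/def2-TZVP//B3LYP-D3(BJ)/def2-SVP in the gas phase. Regarding the height, the blind forecast of 56.0 kcal/mol for the barrier in electronic energy above the minimum at the reactant end of the path at M06-2X/def2-TZVP//B3LYP-D3(BJ)/def2-SVP in the gas phase came out 37.2 kcal/mol too low.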